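Which bonds have to be made and which broken, and between which labelled atoms? Read them off the reaction as drawn: `C[Si](C)(C)[N:7]=[N+:8]=[N-:3].[CH2:5]=[CH2:1]>>C[Si](C)(C)[N:7]1[N:8]=[N:3][CH2:1][CH2:5]1`. As drawn, from left to right, this step is a 1,3-dipolar cycloaddition of an azide to an alkene. Two bonds form, N7-C5 and N3-C1, and no bond between two labelled atoms is gone outright on the product side. What are the two molecules on the left? One is the azide `C[Si](C)(C)[N:7]=[N+:8]=[N-:3]`, a chain of three nitrogens, N7, N8 and N3, with a positive formal charge on N8 and a negative one on N3. The other is ethylene `[CH2:5]=[CH2:1]`, with a double bond between C5 and C1. And what sits at the reacting atoms? N7 carries the trimethylsilyl group, C5 and C1 carry two hydrogens each, and N3 is the bare end of the chain. On the right you have one molecule, `C[Si](C)(C)[N:7]1[CH2:5][CH2:1][N:3]=[N:8]1`, with a ring of five atoms. N7-N8 drops to a single bond. C5-C1 drops to a single bond as well. You will find no formal charges in the product. Geometries, harmonic frequencies and energies are all computed at B3LYP-D3(BJ)/def2-SVP in the gas phase; in this class two molecules become one; each reaction energy is the difference between the separate, relaxed molecules of the two sides: what the product side has, less what the reactant side has. This step's reaction energy is -21.5 kcal/mol in electronic energy and -17.1 kcal/mol with zero-point energy: a correction of +4.4 kcal/mol. Every vibration keeps some energy even at absolute zero, its zero-point energy; where two molecules join, part of their translation and rotation turns into new vibrations, which add to the product side's zero-point energy. Class aside, over 22,029 computed steps in which two molecules become one, none larger than 28 non-hydrogen atoms, the middle one of the corrections is +4.5 kcal/mol; four in five stay between +3.4 kcal/mol and +5.6 kcal/mol; a step of an unknown class can go by this: add 4.5 kcal/mol to its electronic reaction energy, give or take 1.1 kcal/mol. That count is mostly of cycloadditions, though, and a whole class of any kind can lie outside its margin. Narrowed to this class (636 counted steps) the median correction is +4.0 kcal/mol and four in five fall between +3.6 kcal/mol and +4.5 kcal/mol; this step's own correction lies inside that range. With the class known, add 4.0 kcal/mol to a further step's electronic reaction energy to get the one with zero-point energy, with a margin of 0.5 kcal/mol (how far that range reaches from its median); such a margin covers the correction alone and says nothing of how accurate either reaction energy is. For this step the count of molecules alone leads to -17.0 kcal/mol, the calculation to -17.1 kcal/mol: a gap of 0.1 kcal/mol, inside the count's margin of 1.1 kcal/mol. With the class's median instead, -21.5 kcal/mol plus 4.0 kcal/mol makes -17.5 kcal/mol, 0.4 kcal/mol away from the computed -17.1 kcal/mol, inside the class's margin of 0.5 kcal/mol; the nearer estimate is the coarser one.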